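The 3-methoxyphenyl member: `COc1cccc(/[CH:7]=[CH:5]/[CH2:4][B:6](Cl)Cl)c1>>COc1cccc([C@@H:7]([CH:5]=[CH2:4])[B:6](Cl)Cl)c1`. The trimethylsilyl member: `C[Si](C)(C)/[CH:7]=[CH:5]/[CH2:4][B:6](Cl)Cl>>C[Si](C)(C)[C@H:7]([CH:5]=[CH2:4])[B:6](Cl)Cl`. As drawn, from left to right, either reaction is a 1,3-borotropic shift of an allylboron compound.

One swap separates the two drawings, and it's the group on C7: a 3-methoxyphenyl ring in the 3-methoxyphenyl member, a trimethylsilyl group in the trimethylsilyl member. Note to self on the shared skeleton: boron B6 carries two chlorine atoms and sits on the methylene carbon C4, C4 is singly bonded to C5, and C5-C7 is a double bond, drawn trans. In the 3-methoxyphenyl member, C7 is attached directly to a benzene ring, with the methoxy group meta to that attachment. In the trimethylsilyl member, C7 is bonded to a silicon atom bearing three methyl groups.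

Bond changes, same labels in both reactions: B6-C7 forms and B6-C4 breaks. C5-C7 drops to a single bond, and C4-C5 rises to a double bond. The swapped group sits directly on a reacting atom: C7, the carbon of the new bond to boron. Each product has a terminal vinyl group made of C4 and C5. Its C7 is a stereocentre carrying hydrogen, that vinyl group, the dichloroboryl group and the member's own group: the 3-methoxyphenyl ring in one, trimethylsilyl in the other.

Electronic energy and the gas phase hold for every barrier here; which barrier is the lower is said only for gaps over 1.0 kcal/mol; no structure is optimised anew for either level: the geometries are those of B3LYP-D3(BJ)/def2-SVP; the zero of both barriers is the reactant at its lowest located minimum. At B3LYP/def2-SVP the barrier is 28.4 kcal/mol for the 3-methoxyphenyl member and 24.7 kcal/mol for the trimethylsilyl member: the trimethylsilyl member has the lower one, by 3.7 kcal/mol. At B3LYP-D3(BJ)/def2-SVP the calculation gives 25.6 kcal/mol for the 3-methoxyphenyl member and 21.2 kcal/mol for the trimethylsilyl member; between the two lies a gap of 4.4 kcal/mol, the trimethylsilyl member being the lower. Between B3LYP/def2-SVP and B3LYP-D3(BJ)/def2-SVP the two barriers move by -2.8 kcal/mol (the 3-methoxyphenyl member) and -3.5 kcal/mol (the trimethylsilyl member); with its sign, as the trimethylsilyl member's barrier less the 3-methoxyphenyl member's, the gap reads -3.7 kcal/mol and then -4.4 kcal/mol: a move of 0.7 kcal/mol. Over 90 counted pairs, made of 91 reactions of this class, a barrier's move has a median size of 2.5 kcal/mol, a gap's move one of 0.8 kcal/mol, and eight of ten gaps move by no more than 1.1 kcal/mol; among the 57 pairs with a called gap at B3LYP/def2-SVP the order is the same at B3LYP-D3(BJ)/def2-SVP for 52, the other way round for none and too close to call for 5; this pair is among those counted. Where a further pair of the class comes in, what the gap is at B3LYP/def2-SVP serves as the estimate at B3LYP-D3(BJ)/def2-SVP, and 1.1 kcal/mol is what eight of ten keep within; a single barrier is another matter: its median move, 2.5 kcal/mol, is at least twice the gap's, 0.8 kcal/mol; these numbers are on the change of level alone, not on how true either level is. For this pair the gap's move is 0.7 kcal/mol: within the 1.1 kcal/mol of eight in ten; and the order stands: the lower barrier is the trimethylsilyl member's at B3LYP/def2-SVP and at B3LYP-D3(BJ)/def2-SVP.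

How often such an estimate holds was counted on some computed cases of the class; for further cases it may hold less often.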